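How far can the median of a class stand in for one of its members? I want to test that on a single case, and I start with the drawings.

The reactant is `CCC[CH2:2][C:7]#[N:3]`. A straight chain of carbons ends in a cyano group. C2 is the last methylene of the chain, C7 is the cyano carbon, N3 sits at the far end. The product is `CCC[CH2:2][N+:3]#[C-:7]`. Now C2 is bonded to nitrogen, N3 carries a formal positive charge and C7 a formal negative one. I read off the changes. C2-C7 breaks. C2-N3 forms. The triple bond between C7 and N3 is drawn triple on both sides, so I leave it alone. The rest of the chain is untouched. The three reacting atoms, C2, C7 and N3, form a ring of three atoms at the transition state. That is the case: the cyano unit turns round on the end of the chain.

Now, to what group of reactions does this belong, and what holds it together?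

What makes these reactions one class: C2-N3 forms, and C2-C7 breaks; one reactant molecule; the data set of Grambow, Pattanaik and Green, computed anew at B3LYP-D3(BJ)/def2-SVP. Nothing else is shared by rule. The numbers of the class are counted over 49 of the reactions of this class from the data set of Grambow, Pattanaik and Green that we have computed anew, drawn by lot, each with a path of our own that joins its two ends.

Before I lean on the card I need the convention: energies are given in electronic energy at ωB97M-V/def2-TZVP//B3LYP-D3(BJ)/def2-SVP in the gas phase, unless something else is named, and a barrier is counted from the minimum at the reactant end of the path.

How close does the card come over its own members? The count over them gives a mean absolute error of 6.3 kcal/mol for the card's own estimate of the barrier in electronic energy (the median of the other members), each member left out in turn. I keep that number beside me as the measure of the tool.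

Where does the class sit? The anchor is a median barrier of the class of 58.4 kcal/mol in electronic energy above the minimum at the reactant end of the path. Toward the bottom of the spread stands a 10th-percentile barrier of the class of 50.4 kcal/mol. For the energy between the two ends, the card has a median reaction energy of the class of 20.3 kcal/mol in electronic energy.

What does the card say for my chain, with my chain left out of the count? Here the class card's estimate of 58.4 kcal/mol for the barrier in electronic energy above the minimum at the reactant end of the path at ωB97M-V/def2-TZVP//B3LYP-D3(BJ)/def2-SVP in the gas phase, made without this reaction, came out exactly right.

Next comes the case itself. For this reaction the calculation finds a barrier of 58.4 kcal/mol in electronic energy above the minimum at the reactant end of the path at ωB97M-V/def2-TZVP//B3LYP-D3(BJ)/def2-SVP in the gas phase. Its two ends are separated by a reaction energy of 20.6 kcal/mol in electronic energy between the minima at the two ends of the path at ωB97M-V/def2-TZVP//B3LYP-D3(BJ)/def2-SVP in the gas phase. As for the place of the top along the path, the saddle point is central.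

The energies are done. I turn to the geometry of the three-atom ring. What lengths do the two changing bonds take at the transition states of the class? For the breaking bond the card holds a median C2-C7 length of 1.80 Å at the transition states of the class and a 10th-percentile C2-C7 length of 1.69 Å. For the forming bond it holds a 10th-percentile C2-N3 length of 1.74 Å.

And the estimates for my own reaction? On the forming bond, the class card's estimate of 1.85 Å for C2-N3 at the transition state, made without this reaction, came out 0.01 Å too short. On the breaking bond, the class card's estimate of 1.80 Å for C2-C7 at the transition state, made without this reaction, came out 0.01 Å too short. The optimised saddle point of this reaction has 1.86 Å for C2-N3 and 1.81 Å for C2-C7 at the transition state.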